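What can be read off the drawings alone? The first partner is `N[NH:9][CH:8]=O`: C8 is a formyl carbon, double-bonded to oxygen and bearing a hydrogen, and it is joined to N9, which carries a hydrogen and an amino group. The second partner is `N/[CH:2]=[CH:3]\N`: C2 and C3 share a double bond, and each carries one amino group and one hydrogen. The product is `N[C@H:2]([CH:8]=O)[C@@H:3](N)[NH:9]N`. Comparing the two sides, C8-C2 forms, N9-C3 forms, and N9-C8 breaks. The four reacting atoms C8, C2, C3 and N9 make up a ring of four atoms at the transition state.

What would one guess from that, with no number at hand? The forecaster reasoned that a cyclic array of four atoms should carry a large cost of its own. It reasoned that the bond to be cut is strengthened by delocalisation from nitrogen, and that the alkene would have to give up its pi bond, so the barrier was expected to be high. On the sequence, the forecaster argued that the two amino groups should push electron density onto the alkene carbons, and that C8 should be the electrophilic end. It therefore expected attack of C2 on C8 to open the path. The forecaster pictured N9 swinging over to C3 only afterwards, and it expected the path to run in two stages through its one transition state. The forecaster judged that the saddle should sit about midway in overall progress.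

Before any of this can be tested, two conventions have to be fixed. The first is that energies are given in electronic energy at B3LYP-D3(BJ)/def2-SVP in the gas phase, unless something else is named, and a barrier is counted from the complex of the two partners. The second is that by bond order is meant the Wiberg bond order in the IAO basis.

Where do the atoms stand at the start of the stretch? The calculation gives that at 1% of the stretch of the path in which the bonds change the electronic energy at B3LYP-D3(BJ)/def2-SVP in the gas phase is 17.7 kcal/mol above the complex of the two partners, with C8-C2 at 2.48 Å (bond order 0.06), N9-C3 at 2.76 Å (0.00), N9-C8 at 1.38 Å (1.16).

The next thing to know is where the top lies and what the three bonds look like there. According to the calculation, the transition state comes at 39% of the stretch of the path in which the bonds change. The lengths and bond orders of the ring are worth reading one by one: at 39% of the stretch of the path in which the bonds change the electronic energy at B3LYP-D3(BJ)/def2-SVP in the gas phase is 39.5 kcal/mol above the complex of the two partners, with C8-C2 at 1.71 Å (bond order 0.71), N9-C3 at 2.32 Å (0.19), N9-C8 at 1.54 Å (0.84).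

How do the two new bonds compare at that point? In the calculation, C8-C2 is further along than N9-C3 at the transition state. On the position of the saddle, the blind forecast that the transition state would be central holds: judged by how far the bond changes have come, the transition state is central.

Does the sequence along the whole path say the same? The calculation finds that C8-C2 is half changed at 27% of the stretch of the path in which the bonds change, while N9-C3 is half changed at 55% of that stretch. On the sequence, the blind forecast that C8-C2 would change before N9-C3 along the path holds: along the path N9-C3 lags behind C8-C2. And what of the third bond? In the calculation, along the path N9-C8 lags behind C8-C2.

Is there a break between one set of changes and another? On the shape of the path, the blind forecast that the path would run in two stages does not hold: along the path the bonds change in one stage.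

How high is the climb? The calculation gives a barrier of 39.5 kcal/mol in electronic energy above the complex of the two partners at B3LYP-D3(BJ)/def2-SVP in the gas phase. A sceptic asks for a second opinion on the same geometries, and the calculation gives a barrier of 39.2 kcal/mol in electronic energy above the complex of the two partners at ωB97M-V/def2-TZVP//B3LYP-D3(BJ)/def2-SVP in the gas phase. On the height, the blind forecast of 45.0 kcal/mol for the barrier in electronic energy above the complex of the two partners at B3LYP-D3(BJ)/def2-SVP in the gas phase came out 5.5 kcal/mol too high.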